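`O=[C:1]=[CH:5]F.CC(C)(C)OC[CH:7]=[O:6]>>CC(C)(C)OC[C@H:7]1[C@H:5](F)[C:1](=O)[O:6]1`

`CO[CH:5]=[C:1]=O.CC(C)(C)OC[CH:7]=[O:6]>>CO[C@@H:5]1[C:1](=O)[O:6][C@H:7]1COC(C)(C)C`

Taken from left to right as drawn, the one reaction is a [2+2] cycloaddition of a ketene with a carbonyl compound to a beta-lactone and so is the other.

The fluoro member and the methoxy member share one partner on the left-hand side: tert-butoxyacetaldehyde, whose aldehyde carbon C7 is double-bonded to O6. Facing it stands a ketene, fluoroketene in the fluoro member and methoxyketene in the methoxy member. In each ketene, C1 is double-bonded to C5 and to an oxygen atom, and C5 carries one hydrogen and the group that varies. Each right-hand side is a single molecule, a beta-lactone, with a four-membered ring. In both members, two bonds form: C5-C7 and C1-O6. C5-C1 drops to a single bond, and C7-O6 drops to a single bond. The ring thus consists of C1, C5, C7 and O6, with O6 as the ring oxygen and C1 as the carbonyl carbon of the lactone. The one group changed is the substituent on C5: a fluorine atom in the fluoro member, and a methoxy group, attached through its oxygen, in the methoxy member. On the left-hand side that group sits directly on C5, an atom whose bonds change, next to C1. On the right-hand side it sits on C5 as a ring carbon, between C1 and C7.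

Reactants and products keep the structures optimised at B3LYP-D3(BJ)/def2-SVP, at whichever level their energy is computed; gas phase and electronic energy are common to the four reaction energies; right-hand side less left-hand side, taken between the separate, relaxed molecules of the two sides: that is either member's reaction energy; lower means more negative or less positive, and a lower member is named only where the two differ by more than 1.0 kcal/mol.

At B3LYP-D3(BJ)/def2-SVP, -47.6 kcal/mol is computed as the reaction energy of the fluoro member, -43.3 kcal/mol as that of the methoxy member; the fluoro member's reaction energy is the lower of the two, by 4.3 kcal/mol.

For the reaction energy at ωB97M-V/def2-TZVP the calculation returns -48.0 kcal/mol for the fluoro member and -44.0 kcal/mol for the methoxy member; the fluoro member's reaction energy is the lower of the two, by 4.0 kcal/mol.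

The difference, the methoxy member's reaction energy less the fluoro member's, is what a formal exchange would cost or give: the methoxy member's reaction forwards together with the fluoro member's backwards.

The shifts from B3LYP-D3(BJ)/def2-SVP to ωB97M-V/def2-TZVP are -0.4 kcal/mol (the fluoro member) and -0.7 kcal/mol (the methoxy member); with its sign, the difference is +4.3 kcal/mol before and +4.0 kcal/mol after the change, 0.3 kcal/mol apart.

Within the class (461 counted pairs from 357 reactions), a pair's difference changes by a median of 0.4 kcal/mol, against 0.8 kcal/mol for a reaction energy alone, both as sizes; in eight pairs out of ten the change is 0.9 kcal/mol or less; ranking is possible at B3LYP-D3(BJ)/def2-SVP for 393 pairs: at ωB97M-V/def2-TZVP the ranking comes out the same in 382, opposite in none, too close to call in 11; this pair is part of that count.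

Looking ahead to the next pair of this class, no correction is applied: the difference at B3LYP-D3(BJ)/def2-SVP is taken over at ωB97M-V/def2-TZVP, and eight times out of ten that misses by 0.9 kcal/mol or less; of the 393 ranked pairs the ranking survives in 382; for a single reaction energy the median shift is 0.8 kcal/mol, two times the difference's 0.4 kcal/mol or more; the counts compare one setting with the other and give no verdict on either level.

The rule, applied to this pair, misses by 0.3 kcal/mol, within the 0.9 kcal/mol allowed; the ranking is the same both times: the fluoro member lies lower at B3LYP-D3(BJ)/def2-SVP and at ωB97M-V/def2-TZVP.

How often such an estimate holds was counted on some computed cases of the class; for further cases it may hold less often.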